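Which bonds change in the step `C1CC1Nc1c2c(ncn1)n([C@@H]1O[C@H]([C:5]#[CH:6])[C@@H](O)[C@H]1O)cn2.C1(CCCCC1)[N:1]=[N+:2]=[N-:4]>>[n:1]1([cH:6][c:5]([C@H]2O[C@H]([C@@H]([C@@H]2O)O)n2cnc3c(NC4CC4)ncnc32)[n:4][n:2]1)C1CCCCC1`, what does its transition state look like, and how high is its barrier?

Start with the groups as drawn. In the substrate, C6 is the terminal alkyne carbon and carries one hydrogen. C5, the other alkyne carbon, is bonded to a ring carbon that also bears the ring oxygen and adjoins a carbon with a hydroxyl group. That ring has five members, four carbons and one oxygen, and carries two hydroxyl groups on neighbouring carbons. Its other carbon next to the oxygen bears a fused nitrogen ring system, which in turn carries a cyclopropylamino group. In the cyclohexyl azide, N1 is bonded to a carbon of the cyclohexyl ring, N2 is the central nitrogen, and N4 is the terminal nitrogen with no substituent.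

The drawn product shows what has to form: C6-N1 forms, joining the hydrogen-bearing carbon to the cyclohexyl-bearing nitrogen, and C5-N4 forms, joining the substituted carbon to the bare nitrogen. C6-C5, N1-N2 and N2-N4 all stand in the new ring. This is a cycloaddition of an azide to a terminal alkyne that gives the 1,4-triazole.

How far apart are the reacting atoms at the transition state? Does one of the two new contacts differ in length from the other? Behind the coordinates and energies stands OrbMol v2, a neural network potential. The potential stands in for ωB97M-V with def2-TZVPD. A small network trained on like steps at the potential's target DFT level corrected both geometries and energies.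

The transition state shows 2.14 Å for C6-N1 and 2.14 Å for C5-N4 in the transition state. Against these distances stand C6-N1 measuring 1.35 Å at the product end and C5-N4 measuring 1.35 Å at the product end of the path.

What is the barrier, and where do the two sides lie? For the energies, the scale is gas-phase electronic energy, from the isolated molecules. The calculation finds a 14.1 kcal/mol barrier. The step comes out with an energy of reaction of -81.3 kcal/mol, between the separate, relaxed molecules of the two sides. One initial conformer stands behind the barrier.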